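To the forecaster, `C=N/C=C\C=C(\N)O` was a chain of three conjugated double bonds whose two ends should join in a thermal six-electron ring closure. It reasoned that the closure would happen in one pericyclic event, with the double bonds expected to shift by one position along the chain.

What do the drawn structures require? In `N/[C:2](O)=[CH:8]/[CH:5]=[CH:9]\[N:6]=[CH2:4]>>N[C:2]1(O)[CH2:4][N:6]=[CH:9][CH:5]=[CH:8]1` the new bond C2-C4 forms and closes a ring of six atoms. C2 bears the amino group and the hydroxyl group. C4 is the methylene end of the imine and is attached to N6. In the product `N[C:2]1(O)[CH:8]=[CH:5][CH:9]=[N:6][CH2:4]1` both C2 and C4 are saturated.

How high should the barrier be? The forecaster mistakenly argued that the two heteroatom groups on C2 would push electron density toward that terminus and make it nucleophilic, whereas such π donors make the far carbon of the double bond, C8, the nucleophilic one. It thought that the imine carbon C4 would be the electron-poor partner. The forecaster reasoned that this supposed push-pull pairing should bring the barrier below that of a plain all-carbon triene. It also reasoned that a cost would remain, because the chain would have to coil up and the conjugation at C2 would be partly given up. The forecaster concluded that the barrier should come out moderate.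

How long should the new bond be at the saddle point, and where on the path should that point lie? The forecaster expected a long C2-C4 distance, because the termini of such a closure should still be some way from a single bond. It judged that the reorganization of the bonds would be about midway, and it guessed a central transition state.

Now the calculation, geometry to begin with. The reacting atoms form a ring of six atoms at the saddle point, which has a single imaginary frequency of 537i cm-1. The calculation gives C2-C4 measuring 2.23 Å at the transition state, against C2-C4 measuring 1.55 Å at the product end of the path. On this distance: the blind forecast of 2.15 Å for C2-C4 at the transition state came out 0.08 Å too short, which counts as a hit.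

Next the energy. For what comes now, the level is ωB97M-V/def2-TZVP//B3LYP-D3(BJ)/def2-SVP in the gas phase and the energies are given in electronic energy, unless something else is named; a barrier is counted from the minimum at the reactant end of the path. The calculation gives a reaction energy of -21.2 kcal/mol in electronic energy between the minima at the two ends of the path at ωB97M-V/def2-TZVP//B3LYP-D3(BJ)/def2-SVP in the gas phase. The climb to the saddle point comes out as a 24.2 kcal/mol barrier in electronic energy above the minimum at the reactant end of the path at ωB97M-V/def2-TZVP//B3LYP-D3(BJ)/def2-SVP in the gas phase. On the height: the blind forecast of 22.0 kcal/mol for the barrier in electronic energy above the minimum at the reactant end of the path at ωB97M-V/def2-TZVP//B3LYP-D3(BJ)/def2-SVP in the gas phase came out 2.2 kcal/mol too low.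

How far have the bonds come at the top? Here charges are IAO charges and bond orders are Wiberg bond orders in the IAO basis, at B3LYP-D3(BJ)/def2-SVP. The calculation gives a C2-C4 bond order of 0.37 at the transition state, and C2-C4 has covered 38% of the way to its product bond order. Along the chain it gives a C2-C8 bond order of 1.29, a C8-C5 bond order of 1.47 and a C9-C5 bond order of 1.35. On the nitrogen side it gives a C9-N6 bond order of 1.50 and a C4-N6 bond order of 1.46. As for the course of the path, the path has a single stage. On the position of the saddle point: the blind forecast that the transition state would be central does not hold: the saddle point is early.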